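Take the bonds that have to be made and broken between the named atoms of this reaction: `C/[N:4]=[CH:5]/C.C#[C:7][CH2:8][NH2:3]>>[NH:3]=[CH2:8].C#[C:7][CH:5](C)[NH:4]C`. What changes in this step is this: a carbon-carbon bond forms, a hydrogen-nitrogen bond forms, a carbon-carbon bond breaks, a hydrogen-nitrogen bond breaks, a carbon-nitrogen single bond becomes a double bond and a carbon-nitrogen double bond becomes a single bond; the class of this step holds steps that start from two molecules, taken from a public data set and computed anew, that share one pattern of such changes with it. In the steps of one class the same bonds change and the same ones share an atom; the members have at most 10 non-hydrogen atoms.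

What are you looking at? One molecule, `C/[CH:5]=[N:4]/C`, is an imine: C5 carries a methyl group and one hydrogen and is double-bonded to N4, and N4 carries a methyl group. Its partner, `C#[C:7][CH2:8][NH2:3]`, is a primary amine: N3 carries two hydrogens, one of them H3, and is bonded to the methylene carbon C8, and C8 is bonded to C7, the inner carbon of a terminal alkyne. Which bonds are lost? C8-C7 breaks, and so does N3-H3. Which are new? C7-C5 forms, joining the alkyne carbon to the imine carbon, and H3-N4 forms, giving the hydrogen of N3 to N4. C8-N3 rises to a double bond, and C5-N4 drops to a single bond. Where are the reacting atoms at the saddle point? They form a ring of six: C7, C5, N4, H3, N3 and C8. What do you end with? You have `[CH2:8]=[NH:3]`, the imine made of C8 and N3, and `C#[C:7][CH:5](C)[NH:4]C`, a secondary amine in which C5 bears the alkyne as a new substituent and N4 bears the former H3.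

In this class two molecules meet at the saddle point; its barriers here are measured from the separated molecules, at B3LYP-D3(BJ)/def2-SVP, gas phase, on that level's own geometries and harmonic frequencies. No vibration is ever at rest; what all of them keep at absolute zero is the zero-point energy, and its change enters the barrier. This step's barrier goes from 48.3 kcal/mol in electronic energy to 46.6 kcal/mol with zero-point energy: by -1.7 kcal/mol. Among 91 steps of this class the correction runs from -3.0 kcal/mol to -0.1 kcal/mol in four cases of five, with -1.6 kcal/mol as its median; the step told here lies inside that range. Taking 1.6 kcal/mol off the electronic barrier of each of these steps gave the one with zero-point energy to within 1.5 kcal/mol in at least four cases in five: the margin to keep. Checked on this step itself: 46.7 kcal/mol from the rule, 46.6 kcal/mol from the calculation, a distance of 0.1 kcal/mol, inside the margin. On the same geometries the more reliable ωB97M-V/def2-TZVP gives this step an electronic barrier of 59.8 kcal/mol.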